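`COc1cccc(C2([S@@H+:3][SiH2-:7])CC2)c1`

Si7-H3 has to form and S3-H3 has to break in `COc1cccc(C2([S@@H+:3][SiH2-:7])CC2)c1>>COc1cccc(C2([S:3][SiH3:7])CC2)c1`.

The step drawn here, read from left to right, is a shift of a hydrogen from sulfur to silicon in the Lewis adduct of a silylene with a single thiol molecule, the second half of the insertion into the S-H bond, computed in the gas phase.

What is the reactant? It is a molecule with no net charge that carries two formal charges on neighbouring atoms. Its carbon skeleton is a cyclopropane. One ring carbon bears both S3 and a benzene ring, and the other two ring carbons are methylene groups. The benzene ring has a methoxy group meta to the cyclopropane.

What sits at the reacting atoms in the reactant? S3 has three bonds, to the cyclopropane carbon, to Si7 and to H3, and it carries the formal positive charge. Si7 has three bonds, to S3 and to two hydrogens of its own, and it carries the formal negative charge.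

What does the product look like at those atoms? S3 has two bonds, to the cyclopropane carbon and to Si7. Si7 has four bonds, to S3, to the former H3 and to its two other hydrogens. Neither atom carries a formal charge.

Every barrier here is an electronic energy at B3LYP-D3(BJ)/def2-SVP; a barrier is counted from the reactant at its lowest located minimum; the structures are the gas-phase ones throughout, and a solvent model is laid on them in single-point calculations.

This step has a barrier of 16.6 kcal/mol in the gas phase and one of 18.4 kcal/mol in a conductor-like polarizable continuum model of toluene, a shift of +1.8 kcal/mol with the change of medium.

Among the steps counted for the class, 141 in all, the median of the shifts is +2.0 kcal/mol, and +1.5 kcal/mol to +2.4 kcal/mol is the span of eight in ten; this step belongs to those counted and lies within that span.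

Should a further step of the class come up, its barrier in the gas phase plus 2.0 kcal/mol stands for the one in the conductor-like model of toluene; the margin on that is 0.5 kcal/mol (so far does the span reach from its median); the margin is on the shift alone, not on how true the continuum model is.

For the step at hand, 16.6 kcal/mol plus 2.0 kcal/mol gives 18.6 kcal/mol, beside 18.4 kcal/mol computed in the conductor-like model of toluene, a distance of 0.2 kcal/mol, inside the margin; the barrier in the gas phase, left as it is, lies 1.8 kcal/mol from the value computed in the conductor-like model of toluene.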